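Start with the groups on the reacting atoms, and read them off the step as drawn: `CC(C)/[CH:1]=[S+:2]/[O-:9].COC[C:8](C)=[CH2:3]>>COC[C@:8]1(C)[C@@H:1](C(C)C)[S:2][O:9][CH2:3]1`. The step drawn here, read from left to right, is a 1,3-dipolar cycloaddition of a sulfine (a thiocarbonyl oxide) to an alkene.

What do you see on the left? One molecule, `CC(C)/[CH:1]=[S+:2]/[O-:9]`, is the sulfine. Its carbon C1 carries one hydrogen and an isopropyl group, and it is double-bonded to S2. S2 bears the formal positive charge, and O9, bonded to it, bears the formal negative charge. You have a chain of three atoms, C1, S2 and O9, with a carbon group at one end only. The other molecule, `[CH2:3]=[C:8](C)COC`, is the alkene, and its two ends differ. C3 is a methylene end with two hydrogens. C8 carries no hydrogen: it holds a methyl group and a methoxymethyl group, whose ether oxygen stands one carbon away from C8.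

Which bonds change? Two bonds form, and each joins an end of the chain to an end of the alkene. C1-C8 forms between the two substituted carbons, and O9-C3 forms between the oxygen and the methylene end. C1-S2 drops to a single bond, and C8-C3 drops to a single bond. At the transition state the reacting atoms make a ring of five atoms, and its shape is endo.

And what do you hold at the end? The product, `COC[C@@:8]1(C)[CH2:3][O:9][S:2][C@@H:1]1C(C)C`, is a neutral ring of five atoms, with no formal charge left on S2 or O9. C8 now bears four carbon neighbours, and C1 and C8 are stereocentres as drawn.

On geometries from B3LYP-D3(BJ)/def2-SVP throughout: electronic energies in the gas phase, with barriers from the separated molecules. +10.3 kcal/mol: by so much this step's barrier moves from B3LYP-D3(BJ)/def2-SVP, 9.8 kcal/mol, to B3LYP-D3(BJ)/def2-TZVP, 20.1 kcal/mol. Eight of ten of the 423 steps of its class computed alike show a move between +7.8 kcal/mol and +11.0 kcal/mol, with a median of +9.3 kcal/mol: this step lies inside that span. Add the class's median to a barrier at B3LYP-D3(BJ)/def2-SVP: in eight of ten or more of these steps the sum lay within 1.7 kcal/mol of the barrier at B3LYP-D3(BJ)/def2-TZVP; on a next step of the class allow for as much. On this step itself 9.8 kcal/mol with the median added gives 19.1 kcal/mol, 1.0 kcal/mol from the 20.1 kcal/mol at B3LYP-D3(BJ)/def2-TZVP: within that allowance.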